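Look at the reactant with me, `N/[CH:5]=[CH:8]/[CH:1]=[C:4]=[O:2]`, and read it from left to right. What sits on the reacting atoms? C5 carries an amino group and the hydrogen H5. C5 is doubly bonded to C8, C8 is singly bonded to C1, and C1 opens the cumulated unit that runs through C4 to the terminal oxygen O2. Now read the products, `N[C:5]#[CH:8]` and `[OH:2][C:4]#[CH:1]`. What has to happen to get there? H5 changes its partner: C5-H5 breaks and O2-H5 forms. The chain comes apart in the middle, where C8-C1 breaks. On the nitrogen fragment C5-C8 goes from a double bond to a triple bond as drawn, on the oxygen fragment C4-C1 does likewise, and O2-C4 drops to a single bond. You can count the atoms involved yourself: O2, H5, C5, C8, C1 and C4. At the saddle point these reacting atoms form a ring of six.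

The saddle point and the minima on both sides of it were optimised at B3LYP-D3(BJ)/def2-SVP, and every other level named below is a single point on those geometries. Two questions are open for you. How high is the climb for this fragmentation? And how much does that number move when the level changes?

You need a convention for the energies at this point: energies are given in electronic energy at B3LYP-D3(BJ)/def2-SVP in the gas phase, unless something else is named, and a barrier is counted from the minimum at the reactant end of the path. For the climb, the calculation gives a 94.6 kcal/mol barrier in electronic energy above the minimum at the reactant end of the path at B3LYP-D3(BJ)/def2-SVP in the gas phase. Which levels come next? Take the one of the same basis set, then the two of the other basis set. The calculation gives a 95.0 kcal/mol barrier in electronic energy above the minimum at the reactant end of the path at B3LYP/def2-SVP//B3LYP-D3(BJ)/def2-SVP in the gas phase. Next comes a 94.0 kcal/mol barrier in electronic energy above the minimum at the reactant end of the path at M06-2X/def2-TZVP//B3LYP-D3(BJ)/def2-SVP in the gas phase. The remaining level yields a 96.0 kcal/mol barrier in electronic energy above the minimum at the reactant end of the path at ωB97M-V/def2-TZVP//B3LYP-D3(BJ)/def2-SVP in the gas phase.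

Where does the path end in energy? At the geometry's own level the calculation gives a reaction energy of 74.7 kcal/mol in electronic energy between the minima at the two ends of the path at B3LYP-D3(BJ)/def2-SVP in the gas phase. The same quantity comes out as a reaction energy of 73.2 kcal/mol in electronic energy between the minima at the two ends of the path at B3LYP/def2-SVP//B3LYP-D3(BJ)/def2-SVP in the gas phase. Then you find a reaction energy of 66.9 kcal/mol in electronic energy between the minima at the two ends of the path at M06-2X/def2-TZVP//B3LYP-D3(BJ)/def2-SVP in the gas phase, and finally a reaction energy of 70.5 kcal/mol in electronic energy between the minima at the two ends of the path at ωB97M-V/def2-TZVP//B3LYP-D3(BJ)/def2-SVP in the gas phase.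

Now set each barrier against the one at the geometry's own level, in the same order. Going from B3LYP-D3(BJ)/def2-SVP to B3LYP/def2-SVP//B3LYP-D3(BJ)/def2-SVP, in electronic energy in the gas phase, moves the barrier, counted from the minimum at the reactant end of the path, by 0.4 kcal/mol, which counts as about the same. Going from B3LYP-D3(BJ)/def2-SVP to M06-2X/def2-TZVP//B3LYP-D3(BJ)/def2-SVP, in electronic energy in the gas phase, moves the barrier, counted from the minimum at the reactant end of the path, by 0.7 kcal/mol, which counts as about the same. Going from B3LYP-D3(BJ)/def2-SVP to ωB97M-V/def2-TZVP//B3LYP-D3(BJ)/def2-SVP, in electronic energy in the gas phase, raises the barrier, counted from the minimum at the reactant end of the path, by 1.3 kcal/mol.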